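`O=[C:1]=[CH:4]Br.FC(F)(F)c1cccc([CH:8]=[O:5])c1>>O=[C:1]1[C@H:4](Br)[C@@H:8](c2cccc(C(F)(F)F)c2)[O:5]1`

`O=[C:1]=[CH:4]Br.C1CC([CH:8]=[O:5])C1>>O=[C:1]1[C@@H:4](Br)[C@H:8](C2CCC2)[O:5]1`

The two reactions drawn here belong to one class: read from left to right, each is a [2+2] cycloaddition of a ketene with a carbonyl compound to a beta-lactone.

Same in both reactions: the partner bromoketene. Its central carbon C1 holds the ketene oxygen by a double bond and is double-bonded to C4, and C4 bears the bromine and one hydrogen. The other partner is an aldehyde in each case, with its carbonyl carbon C8 double-bonded to O5 and carrying one hydrogen.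

The bond changes are shared as well. Two bonds form, C4-C8 and C1-O5. C4-C1 drops to a single bond, and C8-O5 drops to a single bond. Every atom of both partners ends up in the product.

The one thing changed is the group on C8, and it sits directly on a reacting atom, at the aldehyde end of the new C4-C8 bond. In the 3-(trifluoromethyl)phenyl member that group is a benzene ring joined through one ring carbon, with the trifluoromethyl group meta to that carbon. In the cyclobutyl member it is a saturated cyclobutane ring, also joined through one ring carbon.

Each product is a lactone built on a four-membered ring. The ring runs C1, C4, C8, O5 and back to C1. C1 keeps the ketene oxygen as the lactone carbonyl oxygen, C4 holds the bromine, and C8 holds the varied group. C4 and C8 are both stereocentres as drawn.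

The zero of both barriers is the separated molecules; the geometries come from B3LYP-D3(BJ)/def2-SVP for both levels; every barrier below is an electronic energy in the gas phase; which barrier is the lower is said only for gaps over 1.0 kcal/mol.

The barriers at B3LYP-D3(BJ)/def2-SVP are 11.5 kcal/mol for the 3-(trifluoromethyl)phenyl member and 12.5 kcal/mol for the cyclobutyl member; the gap, 1.0 kcal/mol, is too close to call.

For the 3-(trifluoromethyl)phenyl member the barrier at ωB97M-V/def2-TZVP is 18.2 kcal/mol, for the cyclobutyl member it is 17.0 kcal/mol, a gap of 1.2 kcal/mol with the cyclobutyl member as the lower.

The 3-(trifluoromethyl)phenyl member's barrier moves by +6.7 kcal/mol from B3LYP-D3(BJ)/def2-SVP to ωB97M-V/def2-TZVP, the cyclobutyl member's by +4.5 kcal/mol; the cyclobutyl member's barrier less the 3-(trifluoromethyl)phenyl member's makes a gap of +1.0 kcal/mol before the change and of -1.2 kcal/mol after, a move of 2.2 kcal/mol.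

Over 461 counted pairs, made of 357 reactions of this class, a barrier's move has a median size of 4.7 kcal/mol, a gap's move one of 0.7 kcal/mol, and eight of ten gaps move by no more than 1.5 kcal/mol; 338 of the pairs have a gap that is called at B3LYP-D3(BJ)/def2-SVP: at ωB97M-V/def2-TZVP the order is kept in 306 of these, turned round in 4 and too close to call in 28; the count takes in this pair too.

With a further pair of the class in view, the estimate of the gap at ωB97M-V/def2-TZVP is the gap at B3LYP-D3(BJ)/def2-SVP, to within 1.5 kcal/mol in eight cases of ten; the barriers themselves move at least twice as far: 4.7 kcal/mol in the median against 0.7 kcal/mol; these numbers are on the change of level alone, not on how true either level is.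

This pair's gap moves by 2.2 kcal/mol, beyond the allowance of 1.5 kcal/mol; the order of the two is too close to call at B3LYP-D3(BJ)/def2-SVP and called at ωB97M-V/def2-TZVP, with the cyclobutyl member the lower.

How often such an estimate holds was counted on some computed cases of the class; for further cases it may hold less often.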